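Which bonds have to be made and broken, named by atom label, in `[BH3-:1][NH3+:5].C/[N:4]=[CH:3]/c1cc(F)cc(F)c1>>[BH2:1][NH2:5].C[NH:4][CH2:3]c1cc(F)cc(F)c1`?

As drawn, from left to right, this step is a transfer of two hydrogens from an amine borane to an imine.

H5-N4 and H1-C3 are the two bonds that form. H5-N5 and B1-H1 are the two that break. C3-N4 drops to a single bond. H1 and H5 start on two bonded atoms, B1 and N5, and end on two bonded atoms, C3 and N4.

What does the amine borane bring to the step? Its heavy atoms are B1 and N5, joined by a single bond. B1 bears three hydrogens, H1 among them, and a formal negative charge. N5 also bears three hydrogens, H5 among them, and a formal positive charge.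

What sits at the reacting atoms of the imine? C3 and N4 are joined by a double bond. N4 carries a methyl group. C3 carries one hydrogen and a six-membered aromatic carbon ring, and that ring has a fluorine on each of the two positions meta to C3.

What is new in the products? B1 and N5 remain joined, each now with two hydrogens and with no formal charge. The other product is a secondary amine: N4 now bears the former H5, and C3 is now a methylene carbon, with the former H1 as its new hydrogen. The methyl group on N4, the ring on C3 and both carbon-fluorine bonds stay as drawn in the imine.

On geometries from B3LYP-D3(BJ)/def2-SVP throughout: electronic energies in the gas phase, with barriers from the separated molecules. From B3LYP-D3(BJ)/def2-SVP to ωB97M-V/def2-TZVP this step's barrier goes from 6.9 kcal/mol to 14.0 kcal/mol: by +7.1 kcal/mol. Eight of ten of the 44 steps of its class computed alike show a move between +6.5 kcal/mol and +8.5 kcal/mol, with a median of +7.1 kcal/mol: this step lies inside that span. What to allow for on a next step of this class computed alike: 1.4 kcal/mol around the barrier at B3LYP-D3(BJ)/def2-SVP with the class's median added, as in eight of ten or more of these steps. Tried on this step: 14.0 kcal/mol expected, 14.0 kcal/mol found at ωB97M-V/def2-TZVP: off by 0.0 kcal/mol, inside the allowance.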